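`C[Si-:8](C)[S@@H+:5]CCc1cc(F)cc(F)c1>>C[SiH:8](C)[S:5]CCc1cc(F)cc(F)c1`

`C[Si-:8](C)[S@H+:5]CCC1CCC1>>C[SiH:8](C)[S:5]CCC1CCC1`

As drawn, from left to right, either reaction is a shift of a hydrogen from sulfur to silicon in the Lewis adduct of a silylene with a single thiol molecule, the second half of the insertion into the S-H bond, computed in the gas phase.

The single change between the two structures is the group at the end of the two-carbon chain on sulfur: a 3,5-difluorophenyl group in the 3,5-difluorophenyl member, a cyclobutyl group in the cyclobutyl member. The aryl group is a benzene ring with two fluorine atoms, each meta to the chain; the cyclobutyl group is a saturated ring of four carbon atoms. The rest of the two reactants is the same. A silicon atom, Si8, bears two methyl groups and is bonded to a sulfur atom, S5, which also bears H5 and the chain. As drawn, Si8 has a formal negative charge and S5 a formal positive charge. In both reactions Si8-H5 forms and S5-H5 breaks, and Si8-S5 is drawn as a single bond on both sides of the arrow. The changed group sits on neither reacting atom and on no neighbour of one: two methylene carbons separate it from S5. Each product is a neutral dimethylsilyl sulfide, in which Si8 carries the two methyl groups, the former H5 and S5, and S5 is bonded to Si8 and the chain.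

Electronic energy and the gas phase apply to every barrier here; gaps of 1.0 kcal/mol or less are left uncalled; the geometries come from B3LYP-D3(BJ)/def2-SVP for both levels; either member's barrier starts from the reactant at its lowest located minimum. At M06-2X/def2-TZVP the barrier is 12.8 kcal/mol for the 3,5-difluorophenyl member and 11.8 kcal/mol for the cyclobutyl member: the two lie 1.0 kcal/mol apart, too close to call. For the 3,5-difluorophenyl member the barrier at ωB97M-V/def2-TZVP is 13.6 kcal/mol, for the cyclobutyl member it is 12.5 kcal/mol: the two lie 1.1 kcal/mol apart, and the cyclobutyl member has the lower barrier. From M06-2X/def2-TZVP to ωB97M-V/def2-TZVP the 3,5-difluorophenyl member's barrier moves by +0.8 kcal/mol and the cyclobutyl member's by +0.7 kcal/mol; the cyclobutyl member's barrier less the 3,5-difluorophenyl member's makes a gap of -1.0 kcal/mol before the change and of -1.1 kcal/mol after, a move of 0.1 kcal/mol. With 157 pairs of 136 reactions of this class counted, the median size of a barrier's move is 1.1 kcal/mol, that of a gap's move 0.1 kcal/mol; 0.3 kcal/mol or less is the move of eight gaps in ten; of the 69 pairs whose gap is called at M06-2X/def2-TZVP, the order at ωB97M-V/def2-TZVP is the same in 64, the reverse in none and too close to call in 5; this pair is among those counted. When a further pair of the class is taken up, the gap at M06-2X/def2-TZVP carries over to ωB97M-V/def2-TZVP as it is, within 0.3 kcal/mol in eight cases of ten; a barrier by itself moves by 1.1 kcal/mol in the median, at least twice as far as a gap (0.1 kcal/mol); how true either level is lies outside these numbers. This pair's gap moves by 0.1 kcal/mol, within the allowance of 0.3 kcal/mol; at M06-2X/def2-TZVP the two are too close to call; at ωB97M-V/def2-TZVP the cyclobutyl member has the lower barrier.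

How often such an estimate holds was counted on some computed cases of the class; for further cases it may hold less often.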